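Bonds to make in `Clc1ccc([C:4]#[N+:5][S-:2])cc1.CC[C:3]#[CH:9]>>CC[c:3]1[c:4](-c2ccc(Cl)cc2)[n:5][s:2][cH:9]1`: C4-C3 and S2-C9. Bonds to break: none outright, as drawn, though C4-N5 and C3-C9 are triple in the reactants and ring bonds in the product.

Note to self, take the structures one at a time. The reactant `[S-:2][N+:5]#[C:4]c1ccc(Cl)cc1` is a nitrile sulfide: an aryl ring carries C4, C4 is triple-bonded to N5, and N5 is singly bonded to S2. Formal charges as drawn: plus on N5, minus on S2. The chlorine stands para on the aryl ring, and no bond at the chlorine changes. The reactant `[CH:9]#[C:3]CC` is a terminal alkyne: C3 carries the ethyl group, C9 carries the hydrogen, and the triple bond runs between them. Its two ends differ, so the way the reactants pair up has to be read off the product.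

That product is `CC[c:3]1[cH:9][s:2][n:5][c:4]1-c1ccc(Cl)cc1`, an isothiazole. It is a five-membered ring with sulfur and nitrogen as neighbours. Going round it: C3, C4, N5, S2, C9, and back to C3. The new bonds land on the two ends of the chain of S2, N5 and C4: C4 takes C3, and S2 takes C9. N5 stays bonded to S2 and the aryl ring stays on C4. The ethyl group ends up on C3, right next to the aryl-bearing C4, while C9 keeps its hydrogen and sits next to S2. No formal charge is left in the product as drawn.

How high is the barrier for this one step?

Energies are electronic, at B3LYP-D3(BJ)/def2-SVP; the barrier is counted from the complex of the two partners; each number in a solvent rests on single points at the gas-phase geometries and is set against the gas phase; 0.5 kcal/mol or less counts as about the same. For the saddle point of this step the calculation gives a barrier of 15.7 kcal/mol in the gas phase. Acetonitrile raises the barrier by 1.0 kcal/mol in the conductor-like model and raises it by 1.3 kcal/mol in SMD. Toluene raises the barrier by 0.5 kcal/mol in the conductor-like model and raises it by 0.9 kcal/mol in SMD: the first counts as about the same as in the gas phase. Between the two solvents in the conductor-like model the barrier differs by 0.5 kcal/mol, which counts as about the same. The charges are IAO charges. The labelled atoms as drawn are C4, N5 and S2 of the nitrile sulfide and C3 and C9 of the alkyne; C4-C3 and S2-C9 form at them, and C4-N5 and C3-C9 change bond order. At the transition state the labelled atoms bear about as much charge, signs aside, as at the reactant end of the path. Of every 100 steps computed alike whose labelled atoms bear about as much charge, signs aside, at the transition state, acetonitrile in the conductor-like model lowers the barrier in 48, leaves it about the same in 35 and raises it in 17: this step is one of the 17 with the higher barrier; in SMD acetonitrile raises this step's barrier.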